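Start with what the forecaster could see, and what not. It had the two drawn molecules, the product, the list of bonds that change and the method; it had no number from the calculation. You have the same drawings: `CC(=O)[C:5]#[N+:2][O-:6].CS[C:3](C)=[CH2:7]>>CS[C@@:3]1(C)[O:6][N:2]=[C:5](C(C)=O)[CH2:7]1`. To fix the names, partner A is `CC(=O)[C:5]#[N+:2][O-:6]`, which bears N2, C5 and O6, and partner B is `[CH2:7]=[C:3](C)SC`, which bears C3 and C7. Read the drawings as they stand. In partner A an acetyl group sits on C5, and C5, N2 and O6 lie in a row. In partner B a methyl group and a methylthio group sit on C3, while C7 is a plain methylene end. C5-C7 forms and O6-C3 forms, so a ring closes, and the product is a ring of five atoms.

How did the forecaster get from there to its guesses? The forecaster reasoned that the acetyl group would make C5 hungry for electrons. It thought that the sulfur on C3 would push electron density toward C7. From this pairing it expected the carbon-carbon contact to be the tighter one at the saddle point. The forecaster argued that sulfur would steady a partial positive charge on C3, so that the oxygen would still stand off at a greater distance. The forecaster judged the reaction to be strongly exergonic, so the saddle point should come early. For the barrier it assumed a small electronic part, and it expected the loss of free motion on joining two molecules to supply the rest.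

Now to the optimised saddle point, where the reacting atoms form a ring of five atoms. What is the carbon-carbon distance? The geometry has C5-C7 measuring 2.17 Å at the transition state. On that contact, the forecast of 2.15 Å for C5-C7 is 0.02 Å shorter than the calculated value and counts as a hit. And the oxygen end? There you find O6-C3 measuring 2.92 Å. The forecast of 2.50 Å for O6-C3 is 0.42 Å shorter than the calculated value.

How far have the bonds come? A word on definitions: bond orders are Wiberg bond orders in the IAO basis and charges are IAO charges, at B3LYP-D3(BJ)/def2-SVP. By that count, C5-C7 has made 28% of its change in bond order at the transition state, and O6-C3 has made 11% of its change in bond order. Across both, on average the two forming bonds stand at 19% of their change in bond order. As to where the saddle point lies, the blind forecast that the transition state would be early holds: this is an early transition state.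

What remains is the height of the climb. You need the convention for it: the level is ωB97M-V/def2-TZVP//B3LYP-D3(BJ)/def2-SVP in the gas phase and the energies are given in free energy (harmonic, 1 atm), unless something else is named; a barrier is counted from the separated molecules. The calculation arrives at a 20.3 kcal/mol barrier in free energy (harmonic, 1 atm) above the separated molecules at ωB97M-V/def2-TZVP//B3LYP-D3(BJ)/def2-SVP in the gas phase. Regarding this energy, the blind forecast of 21.0 kcal/mol for the barrier in free energy (harmonic, 1 atm) above the separated molecules at ωB97M-V/def2-TZVP//B3LYP-D3(BJ)/def2-SVP in the gas phase lies 0.7 kcal/mol over the calculated value and counts as a hit.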